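In the diazo compound `CC[C:4](C)=[N+:5]=[N-:7]`, C4 carries a methyl and an ethyl group and is bonded to N5, and N7 is the terminal nitrogen. In the alkyne `c1coc(C[C:1]#[CH:2])n1`, C2 is the terminal carbon and bears one hydrogen, while C1 carries a methylene group, which links the triple bond to an oxazole ring at the carbon between its oxygen and nitrogen. The step is drawn as `CC[C:4](C)=[N+:5]=[N-:7].c1coc(C[C:1]#[CH:2])n1>>CC[C@:4]1(C)[N:5]=[N:7][CH:2]=[C:1]1Cc1ncco1`. The step drawn here, read from left to right, is a 1,3-dipolar cycloaddition of a diazo compound to an alkyne. Two bonds form, C4-C1 and N7-C2. C4-N5 drops to a single bond, and C1-C2, a triple bond in the alkyne, is drawn as a double bond in the product. The product contains a ring of five atoms: C4, N5, N7, C2 and C1. The oxazole ring is drawn alike on both sides.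

At the saddle point, the reacting atoms form a ring of five atoms. This structure and the minima on both sides were optimised at B3LYP-D3(BJ)/def2-SVP in the gas phase, and every other level here is a single point on those geometries. How high is the barrier at the geometry's own level? What do the other levels give for this saddle point, and how far apart are the numbers?

Energies are given in electronic energy at B3LYP-D3(BJ)/def2-SVP in the gas phase and a barrier is counted from the separated molecules, unless something else is named. For the level of the geometry, the calculation gives a 6.8 kcal/mol barrier at B3LYP-D3(BJ)/def2-SVP in the gas phase, in electronic energy, above the separated molecules. The first single point yields a 9.3 kcal/mol barrier at ωB97X-D/def2-SVP//B3LYP-D3(BJ)/def2-SVP in the gas phase, in electronic energy, above the separated molecules. The second single point comes to a 12.0 kcal/mol barrier at M06-2X/def2-TZVP//B3LYP-D3(BJ)/def2-SVP in the gas phase, in electronic energy, above the separated molecules.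

The two sides of the step are separated, at the level of the geometry, by a reaction energy of -60.2 kcal/mol at B3LYP-D3(BJ)/def2-SVP in the gas phase, in electronic energy, between the separate, relaxed molecules of the two sides. The first single point yields a reaction energy of -66.7 kcal/mol at ωB97X-D/def2-SVP//B3LYP-D3(BJ)/def2-SVP in the gas phase, in electronic energy, between the separate, relaxed molecules of the two sides. The second single point comes to a reaction energy of -57.7 kcal/mol at M06-2X/def2-TZVP//B3LYP-D3(BJ)/def2-SVP in the gas phase, in electronic energy, between the separate, relaxed molecules of the two sides.

Now the shifts of the barrier, level by level. With B3LYP-D3(BJ)/def2-SVP as the reference, ωB97X-D/def2-SVP//B3LYP-D3(BJ)/def2-SVP gives a barrier, counted from the separated molecules, that is 2.5 kcal/mol higher, in electronic energy in the gas phase. For the second single point, with B3LYP-D3(BJ)/def2-SVP as the reference, M06-2X/def2-TZVP//B3LYP-D3(BJ)/def2-SVP gives a barrier, counted from the separated molecules, that is 5.2 kcal/mol higher, in electronic energy in the gas phase.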